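Can you take me through this step, bond by bond, and tell me what its barrier comes to: `CC(=O)N(C)[C:2]1=[CH:3][C@@H:7](C)[N:6]=[N:4][CH2:1]1>>CC(=O)N(C)[C:2](/[CH:3]=[CH:7]/C)=[CH2:1].[N:6]#[N:4]`?

The step drawn here, read from left to right, is a retro-Diels-Alder loss of dinitrogen from a 3,6-dihydropyridazine to a diene.

Two bonds have to break, C7-N6 and C1-N4, and each of them joins a ring carbon to a ring nitrogen. The step as drawn makes no bond between atoms that were apart. Every other change is a change of order between atoms that are already joined: C7-C3 rises to a double bond, C2-C1 rises to a double bond, N4-N6 rises to a triple bond, and C3-C2 drops to a single bond.

Now look at what carries those bonds. The reactant has one ring of six atoms, four carbons and two nitrogens, running C1, C2, C3, C7, N6, N4 and back to C1. C1 is a methylene carbon, bonded to N4 and C2. C2 holds the ring's carbon-carbon double bond to C3, and outside the ring it bears an amide nitrogen. That amide nitrogen carries a methyl group and an acetyl group, and none of the bonds in this substituent stands among those that change. C3 bears one hydrogen. C7 is the ring's stereocentre: it bears a methyl group and one hydrogen. N4 and N6 are joined by the ring's nitrogen-nitrogen double bond, and neither bears a hydrogen.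

What is new on the right is an open chain and a free molecule of dinitrogen. The chain is the diene, with a methylene end at C1, the amide nitrogen on C2, and a trans double bond at C7-C3 as drawn. C7 is a stereocentre on the left alone.

Both barriers count from the reactant at its lowest located minimum, at B3LYP-D3(BJ)/def2-SVP, with geometries and harmonic frequencies of that level, as an ideal gas at 298.15 K and 1 atm; in this class one molecule passes through the saddle point.

The Gibbs free energy of activation is the electronic barrier plus the changes in zero-point energy and thermal enthalpy, plus the entropy term, which is minus the temperature times the change in entropy.

The barrier goes from 8.4 kcal/mol in electronic energy to 6.5 kcal/mol in free energy: by -1.9 kcal/mol.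

By itself the entropy term is -0.3 kcal/mol: on one molecule's way to the saddle point, translation and nearly all rotation stay as they were.

In the 337 reactions counted for this class the median correction is -1.9 kcal/mol, four in five from -2.3 kcal/mol to -1.3 kcal/mol; here it lies inside that range.

Taking 1.9 kcal/mol off the electronic barrier of each of these reactions gave the one in free energy to within 0.6 kcal/mol in at least four cases in five: the margin to keep.

For this reaction the median correction gives 6.5 kcal/mol, the computed barrier 6.5 kcal/mol: a gap of 0.0 kcal/mol, inside the margin.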